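`COc1cccc([C:9]([CH2:8][O:1][CH:2]=[CH2:3])=[CH2:6])c1`

C9 carries an aryl ring with a methoxy group meta to it, a terminal methylene C6 joined by a double bond, and the methylene C8. C8 bears the ether oxygen O1, and O1 bears the vinyl group of C2 and C3. The step reads `COc1cccc([C:9]([CH2:8][O:1][CH:2]=[CH2:3])=[CH2:6])c1>>COc1cccc([C:9](=[CH2:8])[CH2:6][CH2:3][CH:2]=[O:1])c1`. Comparing the two sides, C3-C6 forms and O1-C8 breaks. C2-O1 rises to a double bond and C8-C9 rises to a double bond, while C3-C2 and C9-C6 each drop to a single bond. At the transition state the calculation has the reacting atoms in a ring of six atoms, arranged as a boat. The step drawn here, read from left to right, is a Claisen-type [3,3]-sigmatropic rearrangement of an allyl vinyl or allyl aryl ether, sulfide or amine. How high is the saddle point of this step? How far does that number move with the kind of energy, and from which minimum is it counted? Barriers are counted from the reactant at its lowest located minimum; unless something else is named they are given in electronic energy, in the gas phase, at ωB97M-V/def2-TZVP//B3LYP-D3(BJ)/def2-SVP. For the bare electronic energy the calculation finds a barrier in electronic energy above the reactant at its lowest located minimum at ωB97M-V/def2-TZVP//B3LYP-D3(BJ)/def2-SVP in the gas phase that comes to 35.1 kcal/mol. With the zero-point term included, the saddle point has a barrier in electronic energy with zero-point energy above the reactant at its lowest located minimum at ωB97M-V/def2-TZVP//B3LYP-D3(BJ)/def2-SVP in the gas phase that comes to 33.7 kcal/mol. The next kind of energy is enthalpy, with a barrier in enthalpy above the reactant at its lowest located minimum at ωB97M-V/def2-TZVP//B3LYP-D3(BJ)/def2-SVP in the gas phase that comes to 33.2 kcal/mol. Harmonic vibrations then yield a barrier in free energy (harmonic, 1 atm) above the reactant at its lowest located minimum at ωB97M-V/def2-TZVP//B3LYP-D3(BJ)/def2-SVP in the gas phase that comes to 35.1 kcal/mol. The treatment of low modes after Grimme gives each vibration an entropy between that of a harmonic oscillator and that of a free rotor, closer to the rotor the softer the vibration, while zero-point energy and enthalpy stay harmonic. That treatment arrives at a barrier in free energy (low modes after Grimme, 1 atm) above the reactant at its lowest located minimum at ωB97M-V/def2-TZVP//B3LYP-D3(BJ)/def2-SVP in the gas phase that comes to 34.5 kcal/mol. Turning to the molar standard state, harmonic vibrations give a barrier in free energy (harmonic, 1 M) above the reactant at its lowest located minimum at ωB97M-V/def2-TZVP//B3LYP-D3(BJ)/def2-SVP in the gas phase that comes to 35.1 kcal/mol. Low modes after Grimme at that standard state give a barrier in free energy (low modes after Grimme, 1 M) above the reactant at its lowest located minimum at ωB97M-V/def2-TZVP//B3LYP-D3(BJ)/def2-SVP in the gas phase that comes to 34.5 kcal/mol. Where else can the count start? The path has a minimum at its reactant end, a starting point of its own. Counted from there, the saddle point has a barrier in electronic energy above the minimum at the reactant end of the path at ωB97M-V/def2-TZVP//B3LYP-D3(BJ)/def2-SVP in the gas phase that comes to 34.7 kcal/mol. Where does the step lead? The step shows a -16.5 kcal/mol reaction energy in electronic energy between the minima at the two ends of the path at B3LYP-D3(BJ)/def2-SVP in the gas phase. The step has a -17.4 kcal/mol reaction energy in electronic energy between the minima at the two ends of the path at ωB97M-V/def2-TZVP//B3LYP-D3(BJ)/def2-SVP in the gas phase.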